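`CS[C:4](=[S:1])[O:7][CH2:9]/[CH:3]=[CH:6]/C1OCCO1`

The bonds at stake are S1-C6, which has to form, and O7-C9, which has to break, in the step `CS[C:4](=[S:1])[O:7][CH2:9]/[CH:3]=[CH:6]/C1OCCO1>>CS[C:4]([S:1][C@H:6](C1OCCO1)[CH:3]=[CH2:9])=[O:7]`. As drawn, from left to right, this step is a [3,3] rearrangement of an O-allylic thiono compound to the S-allylic thiolo compound, drawn as one step.

The drawing asks for more than those two. C4-O7 rises to a double bond and S1-C4 drops to a single bond. Along the chain, C9-C3 rises to a double bond and C3-C6 drops to a single bond.

What stands on the reacting atoms? C4 carries a methylthio group besides S1 and O7, and C9 is a methylene group bound to O7. The reactant also holds a ring of five atoms, two of them oxygen. That ring stands on C6.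

Is there a stop between the two ends of the path? The path has a single stage. At the transition state the reacting atoms form a ring of six atoms, in a boat shape.

How long are the two bonds at that point? The optimised saddle point has 2.64 Å for S1-C6 and 1.94 Å for O7-C9 at the transition state. The ends of the path give the scale, with O7-C9 measuring 1.45 Å at the reactant end of the path and S1-C6 measuring 1.84 Å at the product end of the path.

How far has each bond come, and in what sequence? Here, bond orders are Wiberg bond orders in the IAO basis and charges are IAO charges, at B3LYP-D3(BJ)/def2-SVP. S1-C6 stands at 27% of its change in bond order at the transition state, and O7-C9 stands at 55% of its change in bond order. As for the sequence, along the path O7-C9 changes before S1-C6.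

What motion carries the molecule across the saddle point? The calculation finds a single imaginary frequency of 338i cm-1, and of the stretching of the two forming and breaking bonds in the imaginary mode, O7-C9 makes up 81%.

Does the charge on O7 shift as O7-C9 stretches? The computed values are O7 with a charge of -0.30 e at the reactant end of the path and O7 with a charge of -0.39 e at the transition state.

Where does this saddle point lie between reactant and product? The two forming and breaking bonds have made 41% of their change in bond order on average, and this is a central transition state.

How high is the climb to it? Unless something else is named, barriers are counted from the minimum at the reactant end of the path and given in electronic energy, in the gas phase, at ωB97M-V/def2-TZVP//B3LYP-D3(BJ)/def2-SVP. The calculation gives a barrier of 30.7 kcal/mol at ωB97M-V/def2-TZVP//B3LYP-D3(BJ)/def2-SVP in the gas phase, in electronic energy, above the minimum at the reactant end of the path.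

Does a surrounding medium move that barrier? Going from the gas phase to a conductor-like polarizable continuum model of acetonitrile at B3LYP-D3(BJ)/def2-SVP, in electronic energy, lowers the barrier, counted from the reactant at its lowest located minimum, by 1.8 kcal/mol.

Where does the step end? The path arrives at `C=C[C@H](SC(=O)SC)C1OCCO1`, and the calculation assigns it a -8.2 kcal/mol reaction energy at ωB97M-V/def2-TZVP//B3LYP-D3(BJ)/def2-SVP in the gas phase, in electronic energy, between the minima at the two ends of the path.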